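An acetyl group, an ethyl group and a methyl ester group stand on the reacting carbons in `CC(=O)[C:4]#[N+:5][O-:3].CC[C:2]#[C:9]C(=O)OC>>CC[c:2]1[c:4](C(C)=O)[n:5][o:3][c:9]1C(=O)OC`.

The step drawn here, read from left to right, is a 1,3-dipolar cycloaddition of a nitrile oxide to an alkyne.

What is each molecule? The first, `CC(=O)[C:4]#[N+:5][O-:3]`, is the nitrile oxide. Its C4-N5 bond is drawn triple, N5 carries a positive formal charge, O3 carries a negative one, and the acetyl group sits on C4. The second, `CC[C:2]#[C:9]C(=O)OC`, is the alkyne. Its C2-C9 bond is drawn triple, with the ethyl group on C2 and the methyl ester group on C9.

Which new bonds join the two molecules? Two bonds form. C4-C2 links the acetyl-bearing carbon to the ethyl-bearing carbon, and O3-C9 links the oxygen to the ester-bearing carbon.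

What do these links make? The product `CC[c:2]1[c:4](C(C)=O)[n:5][o:3][c:9]1C(=O)OC` is an isoxazole whose five-membered ring runs C2, C4, N5, O3, C9. The acetyl and ethyl groups stand on neighbouring ring carbons, and the ester group stands on the carbon bonded to O3. C4-N5 and C2-C9 are ring bonds in this structure, and N5 and O3 carry no formal charge.

One level serves throughout, B3LYP-D3(BJ)/def2-SVP, and the energies are electronic; nothing was optimised in a solvent model: the gas-phase geometries are kept, and the energy in such a model is computed on them as they are; each barrier stands above the separated molecules.

This step's barrier is 8.1 kcal/mol in the gas phase and 9.3 kcal/mol in a conductor-like polarizable continuum model of toluene: the change of medium shifts the barrier by +1.2 kcal/mol.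

With 285 steps of this class counted, the barrier shifts by a median of +1.1 kcal/mol, in eight of ten steps by +0.6 kcal/mol to +1.6 kcal/mol; this step, itself counted, lies within that span.

If a further step of this class is in question, add 1.1 kcal/mol to its barrier in the gas phase to estimate the one in the conductor-like model of toluene, plus or minus 0.5 kcal/mol (so far does the span reach from its median); the margin is on the shift alone, not on how true the continuum model is.

This step's barrier by the rule is 8.1 kcal/mol plus 1.1 kcal/mol, which is 9.2 kcal/mol, beside 9.3 kcal/mol computed in the conductor-like model of toluene, and that leaves 0.1 kcal/mol, inside the margin; with nothing added the gap would be 1.2 kcal/mol.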